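`Cl[C:4]#[N+:6][O-:9].C/[CH:3]=[N:2]/c1ccc([N+](=O)[O-])cc1`

The ring in which the bonds change holds five atoms, C4, N6 and O9 from one molecule and N2 and C3 from the other, as the reaction shows: `Cl[C:4]#[N+:6][O-:9].C/[CH:3]=[N:2]/c1ccc([N+](=O)[O-])cc1>>C[C@H:3]1[O:9][N:6]=[C:4](Cl)[N:2]1c1ccc([N+](=O)[O-])cc1`. As drawn, from left to right, this step is a 1,3-dipolar cycloaddition of a nitrile oxide to an imine. In `[O-:9][N+:6]#[C:4]Cl`, C4 carries the chlorine and is triply bonded to N6, which bears a formal positive charge, while O9 bears a formal negative charge. In `C/[CH:3]=[N:2]/c1ccc([N+](=O)[O-])cc1`, C3 carries the methyl group and a hydrogen and is double bonded to N2, which carries the para-nitrophenyl group. Two bonds form: C4-N2 joins the carbon end of the one molecule to the nitrogen of the other, and O9-C3 joins the oxygen end to the carbon. N2-C3 drops to a single bond, and C4-N6, drawn triple on the left, is drawn double on the right. How high does this saddle point lie above the two molecules? How does that height read when the kind of energy changes? And where does the step lead?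

Throughout, unless the sentence names something else, read every energy as electronic energy at ωB97M-V/def2-TZVP on geometries from B3LYP-D3(BJ)/def2-SVP in the gas phase and every barrier as measured from the separated molecules. For the bare saddle point the calculation finds a barrier that comes to 6.4 kcal/mol in electronic energy above the separated molecules at ωB97M-V/def2-TZVP//B3LYP-D3(BJ)/def2-SVP in the gas phase. Zero-point energy comes in next, with a barrier that comes to 7.3 kcal/mol in electronic energy with zero-point energy above the separated molecules at ωB97M-V/def2-TZVP//B3LYP-D3(BJ)/def2-SVP in the gas phase. Going from electronic energy to electronic energy with zero-point energy at B3LYP-D3(BJ)/def2-SVP in the gas phase moves the barrier, counted from the separated molecules, by 0.9 kcal/mol: the two values count as about the same. Enthalpy comes next, with a barrier that comes to 6.4 kcal/mol in enthalpy above the separated molecules at ωB97M-V/def2-TZVP//B3LYP-D3(BJ)/def2-SVP in the gas phase. Going from electronic energy to enthalpy at B3LYP-D3(BJ)/def2-SVP in the gas phase moves the barrier, counted from the separated molecules, by 0.0 kcal/mol: the two values count as about the same. The harmonic treatment of free energy then gives a barrier that comes to 21.0 kcal/mol in free energy (harmonic, 1 atm) above the separated molecules at ωB97M-V/def2-TZVP//B3LYP-D3(BJ)/def2-SVP in the gas phase. Going from electronic energy to free energy (harmonic, 1 atm) at B3LYP-D3(BJ)/def2-SVP in the gas phase raises the barrier, counted from the separated molecules, by 14.6 kcal/mol.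

The treatment of low modes after Grimme gives each vibration an entropy between that of a harmonic oscillator and that of a free rotor, closer to the rotor the softer the vibration, and leaves zero-point energy and enthalpy harmonic. With this treatment the calculation arrives at a barrier that comes to 20.5 kcal/mol in free energy (low modes after Grimme, 1 atm) above the separated molecules at ωB97M-V/def2-TZVP//B3LYP-D3(BJ)/def2-SVP in the gas phase. The standard state is the remaining choice, and the harmonic treatment on the new standard state gives a barrier that comes to 19.1 kcal/mol in free energy (harmonic, 1 M) above the separated molecules at ωB97M-V/def2-TZVP//B3LYP-D3(BJ)/def2-SVP in the gas phase. The low-mode treatment on that standard state gives a barrier that comes to 18.6 kcal/mol in free energy (low modes after Grimme, 1 M) above the separated molecules at ωB97M-V/def2-TZVP//B3LYP-D3(BJ)/def2-SVP in the gas phase.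

The path ends at the ring `C[C@H]1ON=C(Cl)N1c1ccc([N+](=O)[O-])cc1`. The step has a reaction energy that comes to -38.2 kcal/mol in electronic energy between the minima at the two ends of the path at B3LYP-D3(BJ)/def2-SVP in the gas phase. The same path has a reaction energy that comes to -44.7 kcal/mol in electronic energy between the minima at the two ends of the path at ωB97M-V/def2-TZVP//B3LYP-D3(BJ)/def2-SVP in the gas phase.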